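Can you walk me through how the allyl group gets from oxygen to sulfur in this compound?

Gladly, and we start from the drawing, with the reaction as written: `Fc1ccccc1S[C:7]([O:3][CH2:4][CH:8]=[CH2:1])=[S:6]>>Fc1ccccc1S[C:7](=[O:3])[S:6][CH2:1][CH:8]=[CH2:4]`. Look at C7 on the left. It has three neighbours: a sulfur that bears a benzene ring with a fluorine on the ring carbon next to that sulfur, S6 joined by a double bond, and O3 joined by a single bond. O3 in turn carries the allyl chain, which runs from the methylene carbon C4 to C8 and on to the terminal carbon C1, with the double bond between C8 and C1. On the right, the same chain hangs from S6 by C1, its double bond now lies between C4 and C8, and C7 has its double bond to O3.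

Reading the two sides against each other tells us which bonds must change. S6-C1 forms and O3-C4 breaks. C7-O3 rises to a double bond and S6-C7 drops to a single bond. In the chain, C4-C8 rises to a double bond and C8-C1 drops to a single bond. The sulfur with the fluorinated ring stays on C7 in both drawings. Counting along S6, C7, O3, C4, C8 and C1 gives six atoms, and the two ends of that run, S6 and C1, are the pair that join.

As drawn, from left to right, this step is a concerted [3,3] rearrangement of an O-allylic thiono compound to the S-allylic thiolo compound.

That leaves the path itself, which we follow from the reactant end. Two conventions come along with it: energies are given in electronic energy at B3LYP-D3(BJ)/def2-SVP in the gas phase, unless something else is named, and a barrier is counted from the minimum at the reactant end of the path. Likewise, the bond orders are of Wiberg's kind, in the IAO basis. The path runs in one stage.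

Take S6-C1 and O3-C4 as the bonds to watch. 25% into the stretch of the path in which the bonds change, the electronic energy at B3LYP-D3(BJ)/def2-SVP in the gas phase stands at 22.8 kcal/mol above the minimum at the reactant end of the path; S6-C1 is 2.72 Å long (bond order 0.17), O3-C4 is 1.80 Å long (0.55).

Where does the transition state lie? The transition state comes at 34% of the stretch of the path in which the bonds change. The two forming and breaking bonds have made 41% of their change in bond order at the transition state, on average: by that measure (under 40% early, over 60% late) it is central; where it lies on the way, in per cent of the stretch, is another measure. At that saddle point the ring through S6, C7, O3, C4, C8 and C1 is a boat, its six atoms lying roughly as in the boat form of cyclohexane.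

How high is that saddle point? The calculation gives a 23.9 kcal/mol barrier in electronic energy above the minimum at the reactant end of the path at B3LYP-D3(BJ)/def2-SVP in the gas phase. Beside it stands a 29.2 kcal/mol barrier in electronic energy above the minimum at the reactant end of the path at ωB97M-V/def2-TZVP//B3LYP-D3(BJ)/def2-SVP in the gas phase.

And do S6-C1 and O3-C4 change together or one after the other? Along the path S6-C1 lags behind O3-C4. O3-C4 has made half of its change by 32% of the stretch of the path in which the bonds change, while S6-C1 has made half of its change by 52% of that stretch.

Now take the same two bonds again, S6-C1 and O3-C4. 97% into the stretch of the path in which the bonds change, the electronic energy at B3LYP-D3(BJ)/def2-SVP in the gas phase stands at 3.6 kcal/mol above the minimum at the reactant end of the path; S6-C1 is 2.00 Å long (bond order 0.87), O3-C4 is 2.55 Å long (0.02). The point at 97% of that stretch is not the path's end: its energy stands 17.3 kcal/mol above the minimum at the product end of the path. For the whole step the calculation has a -13.7 kcal/mol reaction energy in electronic energy between the minima at the two ends of the path at B3LYP-D3(BJ)/def2-SVP in the gas phase.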